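Exam question: in the step `CC(C)C[C:2](/[CH:4]=[N:6]/C)=[C:9](C)[CH3:8]>>CC(C)C/[C:2](=[CH:4]/[NH:6]C)[C:9](C)=[CH2:8]`, which bonds change between which named atoms, and what barrier does the step have? In the reactant, C2 bears an isobutyl group and the imine carbon C4, and a double bond joins C2 to C9. C9 bears two methyl groups, and one of these is C8, which holds H8 among its three hydrogens. C4 bears one hydrogen and is double-bonded to N6, and N6 bears a methyl group. The step drawn here, read from left to right, is a [1,5] sigmatropic shift of hydrogen from a methyl group, cis to the imine carbon and facing the lone pair of nitrogen, to the nitrogen of a 1-azadiene, giving a dienamine. A chain of atoms runs from C8 through C9, C2 and C4 to N6, and H8 passes from one end of this chain to the other: H8-C8 breaks and H8-N6 forms. Along the chain, C8-C9 rises to a double bond, C9-C2 drops to a single bond, C2-C4 rises to a double bond, and C4-N6 drops to a single bond. In the product, N6 is an amine nitrogen bearing the former H8, and C8 is a methylene end with two hydrogens.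

Barriers from the reactant at its lowest located minimum, in electronic energy, in the gas phase, on geometries optimised at B3LYP-D3(BJ)/def2-SVP. At B3LYP-D3(BJ)/def2-SVP this step's barrier is 27.6 kcal/mol, at B3LYP-D3(BJ)/def2-TZVP 29.3 kcal/mol: a move by +1.7 kcal/mol. Over 193 steps of the class, computed alike, that change has a median of +1.8 kcal/mol; its middle eight tenths run from +1.5 kcal/mol to +2.7 kcal/mol: this step lies inside that span. To estimate the barrier at B3LYP-D3(BJ)/def2-TZVP of a next step computed alike, take its barrier at B3LYP-D3(BJ)/def2-SVP, add the median of the class and keep 0.9 kcal/mol as allowance; eight of ten or more of the counted steps lay inside. The bare distance between this step's two barriers is 1.7 kcal/mol; adding the median gives 29.4 kcal/mol and leaves 0.1 kcal/mol: within the allowance. The 193 steps counted include this step.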